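In `C[NH:7][C@H:3](C#N)[CH2:1]O>>C[NH+:7]([CH2:1]O)[CH-:3]C#N` the bond N7-C1 has to be made and the bond C3-C1 has to be broken. The steps of one class all share one pattern of changing bonds between the same elements; in this step a carbon-nitrogen bond forms and a carbon-carbon bond breaks; the members are steps that start from one molecule, taken from two public data sets and computed anew. The class takes in which changing bonds share an atom and leaves out all else in a structure; in size the members go up to 10 non-hydrogen atoms.

The reactant is a neutral open-chain molecule with no formal charge on any atom. C3 is a stereocentre as drawn, and its four substituents are one hydrogen, the cyano group, the nitrogen N7 and the methylene carbon C1. N7 is a secondary amine nitrogen whose three neighbours are a methyl carbon, one hydrogen and C3. C1 carries a hydroxyl group and two hydrogens, and with these it forms a hydroxymethyl group on C3. N7 and C1 are not bonded to each other in the reactant, and each of them is a neighbour of C3. The two changing bonds meet at C1, which has C3 as a neighbour on the reactant side and N7 as a neighbour on the product side. In the product the hydroxymethyl group stands on N7 in place of C3. N7 now has four neighbours and a formal positive charge. C3 now bears one hydrogen, the cyano group and N7, along with a formal negative charge, and these two charged atoms are directly bonded.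

B3LYP-D3(BJ)/def2-SVP, gas phase, for energies, geometries and harmonic frequencies alike; in this class one molecule passes through the saddle point, and both barriers count from the minimum at the reactant end of the path. The zero-point energy is the vibrational energy left at absolute zero; the saddle point's share less the starting point's is added to the electronic barrier. -2.9 kcal/mol: that is the correction of this step, whose barrier is 89.2 kcal/mol in electronic energy and 86.3 kcal/mol with zero-point energy. -2.1 kcal/mol is the median correction over 250 of the class's steps, and -3.1 kcal/mol to -1.7 kcal/mol holds four in five of them; the step told here lies inside that range. For a further step of the class: its electronic barrier less 2.1 kcal/mol, margin 1.0 kcal/mol: enough in at least four of five counted steps. The rule's answer for this step is 87.1 kcal/mol, the calculated barrier 86.3 kcal/mol; they part by 0.8 kcal/mol: inside the margin.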